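Let us start with what stands on the board: `CC(=O)N(C)C[C:3]#[CH:4].C[S:2][OH:5]>>CC(=O)N(C)C[C:3](=[CH2:4])[S@:2](C)=[O:5]`. On the left we have a terminal alkyne. C4 carries one hydrogen and is otherwise bound only to C3. C3 carries a methylene group, and that methylene leads to an amide nitrogen bearing a methyl group and an acetyl group. The partner is small: S2 carries a methyl group and O5, and O5 carries H5. On the right, S2 sits on C3, the carbon with the methylene group, and C4 is a methylene end that holds the former H5. O5 stays on S2, now drawn with a double bond. We count two bonds that form, C4-H5 and C3-S2, and one that breaks, O5-H5, all in the same step. C4-C3 is triple on the left and double on the right.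

The step drawn here, read from left to right, is a syn addition of a sulfenic acid to an alkyne over five centres, giving the vinyl sulfoxide.

The saddle point and the minima on both sides come from an optimisation at B3LYP-D3(BJ)/def2-SVP, and every other level we use is a single point on those geometries. Our questions are plain ones. How high does each level put this saddle point? How far apart do those numbers lie?

Here the level is B3LYP-D3(BJ)/def2-SVP in the gas phase, energies are told in electronic energy and a barrier is measured from the separated molecules, save where something else is named. Our starting figure is a 4.8 kcal/mol barrier above the separated molecules, in electronic energy at B3LYP-D3(BJ)/def2-SVP in the gas phase. Keeping the structures and changing the level, we write next to it a 2.5 kcal/mol barrier above the separated molecules, in electronic energy at PBE0-D3(BJ)/def2-SVP//B3LYP-D3(BJ)/def2-SVP in the gas phase. Beside that we put a 9.9 kcal/mol barrier above the separated molecules, in electronic energy at ωB97X-D/def2-SVP//B3LYP-D3(BJ)/def2-SVP in the gas phase. The last entry on the board, with its own basis set, is an 11.4 kcal/mol barrier above the separated molecules, in electronic energy at M06-2X/def2-TZVP//B3LYP-D3(BJ)/def2-SVP in the gas phase.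

Now the second column, the energy of the whole step. The geometry's own level has a reaction energy that comes to -31.6 kcal/mol between the separate, relaxed molecules of the two sides, in electronic energy at B3LYP-D3(BJ)/def2-SVP in the gas phase. Beside it stands a reaction energy that comes to -35.7 kcal/mol between the separate, relaxed molecules of the two sides, in electronic energy at PBE0-D3(BJ)/def2-SVP//B3LYP-D3(BJ)/def2-SVP in the gas phase. The next line carries a reaction energy that comes to -30.0 kcal/mol between the separate, relaxed molecules of the two sides, in electronic energy at ωB97X-D/def2-SVP//B3LYP-D3(BJ)/def2-SVP in the gas phase. The last line carries a reaction energy that comes to -32.6 kcal/mol between the separate, relaxed molecules of the two sides, in electronic energy at M06-2X/def2-TZVP//B3LYP-D3(BJ)/def2-SVP in the gas phase.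

Back to the saddle point, and to the gaps between levels, which we take in the order we used. Counting against the geometry's own level, from B3LYP-D3(BJ)/def2-SVP to PBE0-D3(BJ)/def2-SVP//B3LYP-D3(BJ)/def2-SVP the barrier, counted from the separated molecules, falls by 2.3 kcal/mol; both barriers are in electronic energy in the gas phase. Going on to the next level, from B3LYP-D3(BJ)/def2-SVP to ωB97X-D/def2-SVP//B3LYP-D3(BJ)/def2-SVP the barrier, counted from the separated molecules, rises by 5.1 kcal/mol; both barriers are in electronic energy in the gas phase. For the last of the three, from B3LYP-D3(BJ)/def2-SVP to M06-2X/def2-TZVP//B3LYP-D3(BJ)/def2-SVP the barrier, counted from the separated molecules, rises by 6.6 kcal/mol; both barriers are in electronic energy in the gas phase.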